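`C[C:5](=[O:4])[C@@H:2](c1ccncc1)[SiH:8](C)C>>C/[C:5]([O:4][SiH:8](C)C)=[CH:2]/c1ccncc1`

`C[C:5](=[O:4])[C@H:2](c1ccoc1)[SiH:8](C)C>>C/[C:5]([O:4][SiH:8](C)C)=[CH:2]/c1ccoc1`

As drawn, from left to right, either reaction is a 1,3-shift of a silyl group from carbon to oxygen.

The 4-pyridyl member and the 3-furyl member share one reacting core. Each reactant is a methyl ketone: O4 is double-bonded to the carbonyl carbon C5, C5 carries a methyl group and is joined to C2, and C2 bears one hydrogen, a ring and a dimethylsilyl group. That group is attached through Si8, which also holds one hydrogen of its own. In both reactions, Si8-O4 forms and Si8-C2 breaks. In the same step, C5-O4 drops to a single bond and C2-C5 rises to a double bond. The one group that is changed is the ring, and it is bonded directly to C2, a reacting atom that loses its bond to silicon. The 4-pyridyl member has a six-membered ring with one nitrogen, joined to C2 through the ring carbon opposite that nitrogen. The 3-furyl member has a five-membered ring with one oxygen, joined to C2 through a ring carbon separated from that oxygen by one other carbon. Each product is a silyl enol ether: C5 holds the methyl group and O4, O4 holds the dimethylsilyl group, and C2 keeps its hydrogen and its ring.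

The barriers are told in electronic energy, in the gas phase; either member's barrier starts from the reactant at its lowest located minimum; each structure is the one optimised at B3LYP-D3(BJ)/def2-SVP, whatever the level of its energy; a gap is called only where it is larger than 1.0 kcal/mol.

At B3LYP-D3(BJ)/def2-SVP the barrier is 33.8 kcal/mol for the 4-pyridyl member and 35.2 kcal/mol for the 3-furyl member: the two lie 1.4 kcal/mol apart, and the 4-pyridyl member has the lower barrier.

At B3LYP-D3(BJ)/def2-TZVP one finds a barrier of 32.5 kcal/mol for the 4-pyridyl member and of 33.7 kcal/mol for the 3-furyl member; the gap is 1.2 kcal/mol, and the lower barrier is the 4-pyridyl member's.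

From B3LYP-D3(BJ)/def2-SVP to B3LYP-D3(BJ)/def2-TZVP the 4-pyridyl member's barrier moves by -1.3 kcal/mol and the 3-furyl member's by -1.5 kcal/mol; taken as the 3-furyl member's barrier less the 4-pyridyl member's, the gap is +1.4 kcal/mol at B3LYP-D3(BJ)/def2-SVP and +1.2 kcal/mol at B3LYP-D3(BJ)/def2-TZVP, a move of 0.2 kcal/mol.

Across 196 counted pairs of 185 reactions in this class, barriers move by 1.6 kcal/mol in the median, gaps by 0.4 kcal/mol, each taken without its sign; in eight of ten pairs the gap moves by 0.7 kcal/mol at most; of the 127 pairs whose gap is called at B3LYP-D3(BJ)/def2-SVP, the order is kept at B3LYP-D3(BJ)/def2-TZVP by 115, turned round by none and too close to call for 12; the count holds this pair too.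

Turning to a further pair of the class, the estimate of the gap at B3LYP-D3(BJ)/def2-TZVP is the gap at B3LYP-D3(BJ)/def2-SVP, to within 0.7 kcal/mol in eight cases of ten; a single barrier is another matter: its median move, 1.6 kcal/mol, is at least twice the gap's, 0.4 kcal/mol; these numbers leave aside how near either level comes to the truth.

This pair's own move of the gap, 0.2 kcal/mol, lies within the 0.7 kcal/mol of eight in ten; the 4-pyridyl member has the lower barrier at B3LYP-D3(BJ)/def2-SVP and at B3LYP-D3(BJ)/def2-TZVP alike: the order holds.

How often such an estimate holds was counted on some computed cases of the class; for further cases it may hold less often.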